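What stands on the page is this: `CCc1cc[c:1]([N:4]=[N+:6]=[N-:9])[n:5]c1>>CCc1cc[c:1]2[n:4][n:6][n:9][n:5]2c1`. The forecaster pictured the ring nitrogen N5 reaching for the end of the azide at N9. As drawn, from left to right, this step is an azide-tetrazole ring closure.

What can be read off the drawing alone? The azide hangs on C1 through N4, with N6 in the middle and N9 at the end. The ring nitrogen N5 is the neighbour of C1. One new bond forms, N5-N9, and no bond breaks as drawn. The product carries a five-membered ring fused to the six-membered ring.

What would such a closure cost? The forecaster argued that the azide would have to bend out of its nearly linear shape. That bending should cost energy, and the loss of delocalization in the azide should add to the bill. The forecaster reasoned that the new bond and the new ring would repay the cost progressively along the path. The forecaster concluded from this balance that a definite figure could be named for the barrier.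

How long should the forming bond be at the top of the climb? The forecaster judged that N5-N9 should still be clearly longer than a single bond. The forecaster reasoned that much of the geometric cost would lie in bending the azide, and that less of it would lie in closing the final distance. The forecaster concluded that the transition state should be central, midway between the two ends.

Three questions now stand open: how high, how long and how far along. Each needs its own number, and each number needs its terms. The level is ωB97M-V/def2-TZVP//B3LYP-D3(BJ)/def2-SVP in the gas phase and the energies are given in electronic energy, unless something else is named; a barrier is counted from the reactant at its lowest located minimum.

A sceptic looks at the two ends of the step before the climb between them. For the whole step the calculation sets a -5.2 kcal/mol reaction energy in electronic energy between the separate, relaxed molecules of the two sides at ωB97M-V/def2-TZVP//B3LYP-D3(BJ)/def2-SVP in the gas phase.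

How much does the height of the climb depend on the method? Five methods can be asked. With the saddle point and the minima on both sides kept as optimised at B3LYP-D3(BJ)/def2-SVP, the barrier in electronic energy above the reactant at its lowest located minimum in the gas phase comes to 20.4 kcal/mol at B3LYP-D3(BJ)/def2-SVP, 22.3 kcal/mol at M06-2X/6-311+G(d,p), 23.3 kcal/mol at M06-2X/def2-TZVP, 21.7 kcal/mol at ωB97X-D/def2-SVP and 19.9 kcal/mol at ωB97M-V/def2-TZVP. The blind forecast of 22.0 kcal/mol for the barrier in electronic energy above the reactant at its lowest located minimum at ωB97M-V/def2-TZVP//B3LYP-D3(BJ)/def2-SVP in the gas phase lies 2.1 kcal/mol over the calculated value.

How much does a surrounding medium move this barrier? Going from the gas phase to the SMD (solvation model based on density) continuum model of acetonitrile at B3LYP-D3(BJ)/def2-SVP, in electronic energy, lowers the barrier, counted from the reactant at its lowest located minimum, by 2.3 kcal/mol. With toluene, going from the gas phase to the SMD (solvation model based on density) continuum model of toluene at B3LYP-D3(BJ)/def2-SVP, in electronic energy, lowers the barrier, counted from the reactant at its lowest located minimum, by 1.5 kcal/mol.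

Now the geometry, and the one bond that is new. In the closed ring the calculation has N5-N9 measuring 1.35 Å at the product end of the path. The optimised structure of the saddle point has N5-N9 measuring 1.98 Å at the transition state. The forecast of 1.95 Å for N5-N9 is 0.03 Å shorter than the calculated value and counts as a hit.

How far has the step come at that point, and what must be defined to say so? By bond order is meant the Wiberg bond order in the IAO basis, by charge the IAO charge, at B3LYP-D3(BJ)/def2-SVP. Start with the two atoms that are joining. The calculation has N5 with a charge of -0.31 e at the reactant end of the path and N5 with a charge of -0.18 e at the transition state. Its partner shows N9 with a charge of -0.14 e at the reactant end of the path and N9 with a charge of -0.08 e at the transition state.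

The bonds that change come next. The optimised structure carries a bond order of 0.45 for N5-N9, a bond order of 1.17 for C1-N4 and a bond order of 2.09 for N6-N9. For the new bond, N5-N9 has made 36% of its change in bond order.

How many stages does the path have? Along the path the bonds change in one stage. Where on that path does the transition state sit? The blind forecast that the transition state would be central does not hold: this is an early transition state.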